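`[CH:4]#[N+:7][NH-:3].C[C:1](C#N)=[CH2:9]`

Five atoms make up the ring in which the bonds change: C4, N7 and N3 from one molecule, C1 and C9 from the other. The three-atom chain `[CH:4]#[N+:7][NH-:3]` has hydrogens as its sole substituents, one on C4 and one on N3. In this chain, C4 is joined to N7 by a triple bond. N7 bears a formal positive charge and is joined by a single bond to N3, which bears a formal negative charge. The alkene `C[C:1](C#N)=[CH2:9]` has a terminal methylene carbon, C9, double-bonded to C1. Two groups sit on C1, a methyl group and a cyano group, and C9 carries hydrogens alone.

The carbon end of the chain meets the substituted alkene carbon as C4-C1 forms, and the nitrogen end meets the methylene carbon as N3-C9 forms. In the same step, C4-N7 drops to a double bond and C1-C9 drops to a single bond.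

The product `C[C@:1]1(C#N)[CH:4]=[N:7][NH:3][CH2:9]1` is a five-membered ring with two adjacent nitrogen atoms and no formal charge. Going round the ring from C1, the atoms run C4, N7, N3, C9 and back to C1. C4 and N3 each keep their hydrogen, and C9 remains a methylene carbon, now a member of the ring. The methyl group and the cyano group both stay on C1, outside the ring, and the triple bond of the cyano group is drawn unchanged. C1 thus carries four different substituents, the methyl group, the cyano group, C4 and C9, and it is drawn as a stereocentre of one defined configuration.

This reaction's class has a card, which rests on 33 reactions of our own computing; each is, as drawn, a 1,3-dipolar cycloaddition of a nitrile imine to an alkene, and has a path that joins its two ends; all of them are computed here along the path that bonds the substituted carbon of the alkene to the carbon end of the dipole, and pair a nitrile imine with a 1,1-disubstituted alkene, allene, a doubly activated cyclic alkene or a doubly activated open-chain alkene. The level is ωB97M-V/def2-TZVP//B3LYP-D3(BJ)/def2-SVP in the gas phase, the energies are electronic, and a barrier counts from the separated molecules. From 3.4 kcal/mol to 11.7 kcal/mol run the middle eight tenths of the card's barriers; the median of all is 7.8 kcal/mol. How far such an estimate carries, the members show: left out in turn and given the median of the others, they are missed by 3.2 kcal/mol on the mean; for 39% of them the estimate lies within two kcal/mol. Made without this reaction, the estimate is 8.0 kcal/mol. Its calculated barrier is 7.5 kcal/mol. That lies inside the span of the card's middle eight tenths. The estimate missed by 0.5 kcal/mol, too high; that is smaller than the card's mean error of 3.2 kcal/mol. At the saddle point, for C4-C1 eight of ten of the card's reactions have 2.29 Å to 2.45 Å, the card estimates 2.34 Å, and the calculation gives 2.37 Å; for N3-C9 eight of ten of the card's reactions have 2.18 Å to 2.43 Å, the card estimates 2.36 Å, and the calculation gives 2.26 Å. As judged by how far its bonds have changed, the saddle point is early.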